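What exactly is drawn, before any energy is allowed to mean something? The step as drawn is `FC(F)(F)/[C:7](=[CH:5]\CCCC[CH:4]=[CH2:9])[CH:1]=[CH2:8]>>FC(F)(F)[C:7]1=[CH:1][CH2:8][CH2:9][C@H:4]2CCCC[C@H:5]21`. C7 carries the trifluoromethyl group and stands between C1 and C5. C5 carries a chain of four methylene groups, and that chain ends at C4, which is double-bonded to the methylene end C9. C8 is the other methylene end, and it sits on C1.

Which bonds have to change? Two bonds form, C5-C4 and C8-C9. C7-C1 rises to a double bond, while C5-C7, C1-C8 and C4-C9 each drop to a single bond. The drawn product has two six-membered rings that share C5 and C4, and the trifluoromethyl group stays on C7.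

As drawn, from left to right, this step is an intramolecular Diels-Alder reaction.

The drawing leaves the energies open. How high is the barrier? How far apart do the two sides lie? And does each answer stay put from one level to another? A sceptic asks next what any number rests on. The saddle point and the minima on both sides were optimised at B3LYP-D3(BJ)/def2-SVP, and the optimised saddle point has a cis ring fusion at C5-C4. Every other level in this account is a single point on those geometries.

For what comes now, the level is B3LYP-D3(BJ)/def2-SVP in the gas phase and the energies are given in electronic energy, unless something else is named; a barrier is counted from the reactant at its lowest located minimum. So how high is the climb? The calculation finds a barrier of 16.4 kcal/mol in electronic energy above the reactant at its lowest located minimum at B3LYP-D3(BJ)/def2-SVP in the gas phase. And what separates the two ends of the step? Between them stands a reaction energy in electronic energy between the separate, relaxed molecules of the two sides at B3LYP-D3(BJ)/def2-SVP in the gas phase that comes to -47.3 kcal/mol.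

Do those two answers belong to this one level alone? The way to test that is to keep the geometries and change the level. A first single point yields a barrier of 24.0 kcal/mol in electronic energy above the reactant at its lowest located minimum at B3LYP/6-31G(d)//B3LYP-D3(BJ)/def2-SVP in the gas phase. For the two ends it brings a reaction energy in electronic energy between the separate, relaxed molecules of the two sides at B3LYP/6-31G(d)//B3LYP-D3(BJ)/def2-SVP in the gas phase that comes to -41.4 kcal/mol. How large is the shift in the barrier? Going from B3LYP-D3(BJ)/def2-SVP to B3LYP/6-31G(d)//B3LYP-D3(BJ)/def2-SVP, in electronic energy in the gas phase, raises the barrier, counted from the reactant at its lowest located minimum, by 7.6 kcal/mol.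

One further level remains to be asked. On the same geometries it yields a barrier of 17.6 kcal/mol in electronic energy above the reactant at its lowest located minimum at PBE0-D3(BJ)/def2-TZVP//B3LYP-D3(BJ)/def2-SVP in the gas phase. Its figure for the two ends is a reaction energy in electronic energy between the separate, relaxed molecules of the two sides at PBE0-D3(BJ)/def2-TZVP//B3LYP-D3(BJ)/def2-SVP in the gas phase that comes to -52.4 kcal/mol. And the shift in the barrier this time? Going from B3LYP-D3(BJ)/def2-SVP to PBE0-D3(BJ)/def2-TZVP//B3LYP-D3(BJ)/def2-SVP, in electronic energy in the gas phase, raises the barrier, counted from the reactant at its lowest located minimum, by 1.2 kcal/mol.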